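`C[C:8]#[N+:4][CH2-:2].C[C:1](C)=[CH:5]C1OCCO1>>C[C:8]1=[N:4][CH2:2][C@H:5](C2OCCO2)[C:1]1(C)C`

`C[C:8]#[N+:4][CH2-:2].CCOC(=O)[CH:5]=[C:1](C)C>>CCOC(=O)[C@@H:5]1[CH2:2][N:4]=[C:8](C)[C:1]1(C)C`

The two reactions shown share their class: either one, taken from left to right as drawn, is a 1,3-dipolar cycloaddition of a nitrile ylide to an alkene.

One swap separates the two drawings: the group on C5 is a 1,3-dioxolan-2-yl ring in the 1,3-dioxolan-2-yl member and an ethoxycarbonyl group in the ethoxycarbonyl member. Left-hand side, both members: the same nitrile ylide, with a methyl group on C8, C8 triple-bonded to N4, and N4 carrying the positive charge and joined to the negatively charged methylene carbon C2. Beside it stands an alkene whose C1 carries two methyl groups and whose C5 carries one hydrogen and the varied group. Right-hand side, both members: one neutral molecule with a five-membered ring of C8, N4, C2, C5 and C1. Two bonds are new there: C8-C1 and C2-C5. The C1-C5 double bond drops to a single bond. C8 and N4 are now double-bonded, and the formal charges on N4 and C2 are gone. The varied group is bonded directly to C5 on both sides, an atom whose bonds change: on the left C5 is an alkene carbon, on the right a ring carbon. In the 1,3-dioxolan-2-yl member the attaching atom is the ring carbon between the two oxygens; in the ethoxycarbonyl member it is the carbonyl carbon.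

Which member has the lower, that is the more negative, reaction energy is said only for differences above 1.0 kcal/mol; either member's reaction energy is a difference between the separate, relaxed molecules of the two sides: right-hand side less left-hand side; the reaction energies compared are electronic ones, from the single level B3LYP-D3(BJ)/def2-SVP; structures are not part of the comparison: reactants and products are the gas-phase ones in both media.

Taken in the gas phase, the reaction energy is -72.8 kcal/mol in the 1,3-dioxolan-2-yl member's case and -67.6 kcal/mol in the ethoxycarbonyl member's: a difference of 5.2 kcal/mol, and the 1,3-dioxolan-2-yl member lies lower.

In a conductor-like polarizable continuum model of acetonitrile, -71.7 kcal/mol is computed as the reaction energy of the 1,3-dioxolan-2-yl member, -67.7 kcal/mol as that of the ethoxycarbonyl member; the difference comes to 4.0 kcal/mol, and the lower value belongs to the 1,3-dioxolan-2-yl member.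

The difference, the ethoxycarbonyl member's reaction energy less the 1,3-dioxolan-2-yl member's, is what a formal exchange would cost or give: the ethoxycarbonyl member's reaction forwards together with the 1,3-dioxolan-2-yl member's backwards.

On going from the gas phase to the conductor-like model of acetonitrile the reaction energy of the 1,3-dioxolan-2-yl member shifts by +1.1 kcal/mol, the one of the ethoxycarbonyl member by -0.1 kcal/mol; the difference reads +5.2 kcal/mol in the gas phase and +4.0 kcal/mol in the conductor-like model of acetonitrile and so changes by 1.2 kcal/mol.

From 315 reactions of this class 328 pairs were formed and counted: a reaction energy shifts by 0.5 kcal/mol in the median, a difference by 0.4 kcal/mol (sizes only); eight in ten differences change by 0.7 kcal/mol at most; of 225 pairs with a lower member in the gas phase, that member is still the lower in the conductor-like model of acetonitrile in 216, the other one in none, and the call is too close in 9; this pair is one of the pairs counted for the class.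

On a further pair from this class, the difference in the gas phase is kept as the estimate in the conductor-like model of acetonitrile, with 0.7 kcal/mol either way covering eight cases out of ten; in 216 of the 225 ranked pairs the lower member stays the same; single reaction energies are shifted more, but less than twice as much: 0.5 kcal/mol against 0.4 kcal/mol in the median; the 0.7 kcal/mol reflects how the differences scatter, not how accurate the continuum model is.

This pair's own difference changes by 1.2 kcal/mol between the two settings, outside the rule's 0.7 kcal/mol; the ranking is the same both times: the 1,3-dioxolan-2-yl member lies lower in the gas phase and in the conductor-like model of acetonitrile.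

How often such an estimate holds was counted on some computed cases of the class; for further cases it may hold less often.

On the same geometries the more reliable ωB97M-V/def2-TZVP gives gas-phase reaction energies of -79.5 kcal/mol for the 1,3-dioxolan-2-yl member and -75.8 kcal/mol for the ethoxycarbonyl member.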